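Which way round does a phenyl-bearing nitrile imine add to a terminal alkene with an allyl chain, and how high is the barrier each way?

Let us begin with the drawings, and take them slowly. The first partner is `c1ccc([N-:5][N+:7]#[CH:3])cc1`. C3 at one end carries a bare hydrogen, N7 stands in the middle, and N5 at the other end carries the phenyl group. The second partner is `C=CC[CH:9]=[CH2:1]`. C1 is a bare methylene end, and its neighbour C9 carries the allyl chain.

Now look at the fork. Each end of the three-atom unit must bond to one carbon of the alkene, and there are two ways to pair them. On the path named substituted carbon at nitrogen, C3-C1 forms and N5-C9 forms, as in `c1ccc([N-:5][N+:7]#[CH:3])cc1.C=CC[CH:9]=[CH2:1]>>C=CC[C@H:9]1[N:5](c2ccccc2)[N:7]=[CH:3][CH2:1]1`. This gives `C=CC[C@@H:9]1[CH2:1][CH:3]=[N:7][N:5]1c1ccccc1`, with the allyl chain on the ring carbon joined to N5. On the path named substituted carbon at carbon, C3-C9 forms and N5-C1 forms, as in `c1ccc([N-:5][N+:7]#[CH:3])cc1.C=CC[CH:9]=[CH2:1]>>C=CC[C@H:9]1[CH:3]=[N:7][N:5](c2ccccc2)[CH2:1]1`. This gives `C=CC[C@H:9]1[CH:3]=[N:7][N:5](c2ccccc2)[CH2:1]1`, with the allyl chain on the ring carbon joined to C3. On either path C1-C9 drops to a single bond and C3-N7 drops to a double bond. Each product as drawn holds a ring of five atoms.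

Before any numbers, here is what a forecaster made of the structures alone. The forecaster reasoned that C3 would be the most nucleophilic end of the nitrile imine and that C1 would be the better site on the alkene to receive it. The forecaster argued that a bond from C3 to C9 would be electronically poorer. The forecaster reasoned that N5 would bond loosely, so the allyl chain and the phenyl group should meet at small cost. The forecaster expected that the path with the substituted carbon at nitrogen would have the lower barrier. The forecaster judged that the gap would be clear but not large.

Here the level is ωB97M-V/def2-TZVP//B3LYP-D3(BJ)/def2-SVP in the gas phase, energies are told in electronic energy and a barrier is measured from the separated molecules, save where something else is named. The blind forecast that the substituted carbon at nitrogen path would have the lower barrier holds: the barrier in electronic energy above the separated molecules at ωB97M-V/def2-TZVP//B3LYP-D3(BJ)/def2-SVP in the gas phase on the substituted carbon at carbon path, 8.0 kcal/mol, is higher than that on the substituted carbon at nitrogen path, 5.3 kcal/mol. On the size of the separation, the blind forecast of 2.5 kcal/mol for the gap by which the substituted carbon at nitrogen path would lie below the other, both barriers taken in electronic energy above the separated molecules at ωB97M-V/def2-TZVP//B3LYP-D3(BJ)/def2-SVP in the gas phase, came out 0.2 kcal/mol too small, which counts as a hit.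

Next, let us look inside the two transition states, where the reacting atoms form a ring of five atoms on each path. Bond orders are Wiberg bond orders in the IAO basis, at B3LYP-D3(BJ)/def2-SVP. Taking the new bonds in turn, C3-C1 has made 26% of its change in bond order at the transition state of the substituted carbon at nitrogen path, and N5-C9 has made 17% of its change in bond order. On the rival side, C3-C9 has made 25% of its change in bond order at the transition state of the substituted carbon at carbon path, and N5-C1 has made 19% of its change in bond order.

With those bonds in view, put the two barriers side by side: the barrier in electronic energy above the separated molecules at ωB97M-V/def2-TZVP//B3LYP-D3(BJ)/def2-SVP in the gas phase of the substituted carbon at nitrogen path lies 2.7 kcal/mol below that of the substituted carbon at carbon path. The substituted carbon at nitrogen path is favoured over the substituted carbon at carbon path, of the paths computed.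

You may now ask how the two saddle points differ. Start with the overall progress of the new bonds: the mean share of their change in bond order that the two forming bonds have made at the transition state of the substituted carbon at carbon path, 22%, and that at the transition state of the substituted carbon at nitrogen path, 21%, are about the same. Then take the balance between the two new bonds, where the synchronicity at the transition state of the substituted carbon at nitrogen path, 0.78, is smaller than that at the transition state of the substituted carbon at carbon path, 0.87. As for the position along the path, the transition state is early in both paths.

Two comparisons remain. For the products, the reaction energy in electronic energy between the separate, relaxed molecules of the two sides at ωB97M-V/def2-TZVP//B3LYP-D3(BJ)/def2-SVP in the gas phase on the substituted carbon at nitrogen path, -70.5 kcal/mol, is lower than that on the substituted carbon at carbon path, -69.2 kcal/mol. Finally, read the barriers at the level of the geometries, where the barrier in electronic energy above the separated molecules at B3LYP-D3(BJ)/def2-SVP in the gas phase on the substituted carbon at nitrogen path, 0.8 kcal/mol, is lower than that on the substituted carbon at carbon path, 4.4 kcal/mol.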